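At the reactant end of the path no bond has yet changed, and the two species are as drawn. One is the azide anion `[N-:2]=[N+:7]=[N-:3]`: three nitrogen atoms in a row, N7 in the centre with a formal positive charge, N2 and N3 at the two ends, each with a formal negative charge. The other is `C[S:5](=O)(=O)[N:4]1C[CH2:1]1`, a three-membered ring of one nitrogen and two carbons, and that nitrogen also bears a sulfonyl group with two oxygens and a methyl group. In this ring N4 is the nitrogen and C1 is one of the two methylene carbons. S5 is the sulfur on N4, and it stays bonded to N4 on both sides of the equation.

The step as drawn is `[N-:2]=[N+:7]=[N-:3].C[S:5](=O)(=O)[N:4]1C[CH2:1]1>>C[S:5](=O)(=O)[N-:4]C[CH2:1][N:2]=[N+:7]=[N-:3]`. The step drawn here, read from left to right, is a ring opening of an aziridine by an anionic nucleophile. Comparing the two sides atom by atom, N2-C1 is a new bond and C1-N4 breaks. The ring is lost, and the product is an open chain in which N4 stays joined to the second methylene carbon and that carbon stays joined to C1. The azide unit keeps its three nitrogens in a row, now attached through N2. The formal negative charge drawn on N2 on the left appears on N4 on the right, while N3 keeps its own.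

With the drawing read, what remains open is the course of the energy along the path and the state of the bonds at C1. What follows is electronic energy at B3LYP-D3(BJ)/ma-def2-SVP (with p functions on hydrogen) in a conductor-like polarizable continuum model of methanol wherever nothing else is named, with each barrier counted from the complex of the two partners; the geometries were optimised in that medium too. The charges are IAO charges and the bond orders are of Wiberg's kind, in the IAO basis. The path runs in one stage. N2, C1 and N4 are the atoms to follow from here on.

Where does the transition state lie? The transition state comes at 41% of the stretch of the path in which the bonds change. How far have the bond changes come at that point? Judged by how far the bond changes have come at the transition state, 38% on average (under 40% early, over 60% late), the transition state is early; the per cent of the stretch says where it lies on the way, which is another measure. How high does it stand? The calculation gives a 20.0 kcal/mol barrier in electronic energy above the complex of the two partners at B3LYP-D3(BJ)/ma-def2-SVP (with p functions on hydrogen) in a conductor-like polarizable continuum model of methanol, beside a 22.4 kcal/mol barrier in electronic energy above the complex of the two partners at ωB97M-V/def2-TZVP//B3LYP-D3(BJ)/ma-def2-SVP (with p functions on hydrogen) in a conductor-like polarizable continuum model of methanol.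

What are the lengths and bond orders of N2-C1 and C1-N4 on the stretch beyond it? Turning to C1, at 52% of the stretch of the path in which the bonds change the electronic energy at B3LYP-D3(BJ)/ma-def2-SVP (with p functions on hydrogen) in a conductor-like polarizable continuum model of methanol is 18.9 kcal/mol above the complex of the two partners, with N2-C1 at 2.07 Å (bond order 0.38), C1-N4 at 2.00 Å (0.38). At C1 once more, at 96% of that stretch the energy is -2.2 kcal/mol, with N2-C1 at 1.62 Å (bond order 0.84), C1-N4 at 2.32 Å (0.07). The point at 96% of that stretch is not the path's end: its energy stands 8.8 kcal/mol above the minimum at the product end of the path. The step comes out with a reaction energy of -11.0 kcal/mol in electronic energy between the minima at the two ends of the path at B3LYP-D3(BJ)/ma-def2-SVP (with p functions on hydrogen) in a conductor-like polarizable continuum model of methanol.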